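Bonds to make and break in `[H]/[N:7]=[CH:2]\C.C=[CH:9][CH:5](C)[NH2:1]>>[H]/[N:1]=[CH:5]/C.C=[CH:9][CH:2](C)[NH2:7]`: C2-C9 and N7-H1 form, C9-C5 and H1-N1 break. What is called its class here: steps of two public data sets, computed anew, whose bonds form, break and change in order between the same elements and in the same pattern as this one's.

Two neutral molecules meet here, and no atom carries a formal charge as drawn. The imine `[H]/[N:7]=[CH:2]\C` is ethanimine. N7 is double-bonded to C2 and carries one hydrogen; C2 carries one hydrogen and a methyl group. As drawn, the hydrogen on N7 and the methyl group on C2 stand cis across that double bond. The other molecule, `C=[CH:9][CH:5](C)[NH2:1]`, is an allylic primary amine. C5 is its saturated carbon, and four things sit on it: one hydrogen, a methyl group, the amino nitrogen N1 and the vinyl group, attached through C9. N1 carries two hydrogens, and H1 is one of them. C9 is the inner carbon of the vinyl group: it carries one hydrogen and a double bond to an unlabelled terminal methylene carbon, and that double bond stays drawn as a double bond across the arrow.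

The vinyl group passes from C5 to C2, attached through C9 on both sides, and H1 passes from N1 to N7. C5-N1 rises to a double bond, and C2-N7 drops to a single bond. At the saddle point the reacting atoms C2, C9, C5, N1, H1 and N7 form a ring of six atoms.

New on the product side: C2 bears the vinyl group and N7 bears the former H1 in the amine `C=[CH:9][CH:2](C)[NH2:7]`, while the imine `[H]/[N:1]=[CH:5]/C` has its double bond between C5 and N1, drawn with the hydrogen on N1 and the methyl group on C5 trans.

Barriers from the separated molecules, in electronic energy, in the gas phase, on geometries optimised at B3LYP-D3(BJ)/def2-SVP. This step's barrier is 61.1 kcal/mol at B3LYP/def2-SVP and 54.0 kcal/mol at B3LYP-D3(BJ)/def2-SVP: it moves by -7.1 kcal/mol. Over 88 steps of the class, computed alike, that change has a median of -7.2 kcal/mol; its middle eight tenths run from -8.4 kcal/mol to -5.7 kcal/mol: this step lies inside that span. In eight of ten or more of these steps the class's median, added to the barrier at B3LYP/def2-SVP, gave the barrier at B3LYP-D3(BJ)/def2-SVP to within 1.5 kcal/mol: on a next step of the class computed alike allow for that much. This step's own sum, 53.9 kcal/mol, misses its barrier at B3LYP-D3(BJ)/def2-SVP by 0.1 kcal/mol: within the allowance; with nothing added the two barriers lie 7.1 kcal/mol apart; this step is one of the 88 steps counted.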